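In `CC[C@H:8]1[CH2:6][C:9](C(F)(F)F)=[N:2]1>>CC/[CH:8]=[N:2]\[C:9](C(F)(F)F)=[CH2:6]` no pair of unbonded atoms has to be joined, and one bond has to be broken, C6-C8. The starting material is a neutral four-membered ring of three carbons and one nitrogen, with a carbon-nitrogen double bond in the ring. As drawn, N2 is double-bonded to C9 and single-bonded to C8, and C6, a methylene carbon, links C8 and C9. N2 carries no hydrogen and no group. C9 carries the trifluoromethyl group, which puts that group right next to both C6 and N2. C8 carries an ethyl group and one hydrogen, and it is a stereocentre, drawn with a defined configuration. When C6-C8 breaks, the ring opens. N2-C8 rises to a double bond, C9-N2 drops to a single bond, and C6-C9 rises to a double bond. The product is an open-chain imine: C6 is now a methylene end, and C8, now double-bonded to nitrogen, is no longer a stereocentre.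

For this reaction's class there is a card (a summary in numbers, counted over reactions of one class), made from 40 reactions that we computed ourselves; as drawn, each is a four-electron ring opening of a 1-azetine; they all start from a 1-azetine with a trifluoromethyl group at position 2 and a group at position 4; of each the card counts the path that forms the new carbon-nitrogen double bond in the (Z) form. All energies here are electronic, at ωB97M-V/def2-TZVP//B3LYP-D3(BJ)/def2-SVP in the gas phase, and a barrier is measured from the minimum at the reactant end of the path. The card's barriers: median 39.2 kcal/mol; eight in ten from 36.0 kcal/mol to 41.2 kcal/mol. Estimating each member by the median of all the others gives a mean absolute error of 1.6 kcal/mol, and 72% of the members come out within two kcal/mol. Left out in its turn, this reaction is given 39.2 kcal/mol. 41.0 kcal/mol is the barrier from this reaction's own calculation. This reaction's barrier falls inside the span of eight of ten of the card's barriers. The estimate missed by 1.8 kcal/mol, too low; that is about as large as the card's mean error of 1.6 kcal/mol. At the saddle point, eight of ten of the card's reactions show C6-C8 at 2.13 Å to 2.16 Å; estimate 2.15 Å, calculation 2.15 Å.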